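A: Begin with what the forecaster could see: the drawn reactant `[CH3:9]/[CH:1]=[CH:5]\[CH:6](N)[CH2:7]C`, the products `C=C/C=C/N` and `CC`, the list of bonds that change, the method and the medium. What it could not see was any energy, any length, any bond order.

B: Read me the structures, then.

A: C6 carries the amino group and an ethyl group that is attached through C7. From C6 the chain runs through C5 and C1 to the methyl carbon C9, which bears H9. In the step C7-H9 forms, while C9-H9 breaks and C6-C7 breaks. The reacting atoms C7, C6, C5, C1, C9 and H9 make a ring of six at the transition state. Ethane leaves and a conjugated aminodiene remains.

B: How did the forecaster get from that to a barrier?

A: The forecaster reasoned that cutting a carbon-carbon single bond to release a saturated alkane would be strongly activated. It thought the nitrogen lone pair would stabilise an electron deficiency developing at C6 as the ethyl group departs. It also expected the hydrogen to have to move between two carbons of little polarity difference. The forecaster concluded that the barrier should lie above that of oxygen-assisted relatives and below a plain homolysis.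

B: And the geometry?

A: The forecaster pictured the migrating hydrogen roughly midway between its two carbons, which would mean a clearly stretched bond from C9 to H9. It expected a moderate elongation of the carbon-carbon bond, since it thought that cleavage would trail slightly behind the hydrogen motion. The forecaster judged that the bond changes would be synchronous and that the transition state would be central.

B: Then let us go through the optimised saddle point. Where is the hydrogen?

A: It starts with C9-H9 at 1.10 Å at the reactant end of the path, and the saddle point has C9-H9 at 1.24 Å at the transition state. The forecast of 1.45 Å for C9-H9 was 0.21 Å too long. On the other side of H9, C9-H9 at the transition state, 1.24 Å, is shorter than C7-H9, 1.62 Å.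

B: What about the bond to the ethyl group?

A: The reactant minimum shows C6-C7 at 1.55 Å at the reactant end of the path, and the computed saddle point shows C6-C7 at 2.58 Å at the transition state. For this distance, the forecast of 2.15 Å for C6-C7 was 0.43 Å too short.

B: Lengths are one gauge. How far have the bonds come in bond order?

A: A convention to begin with: the charges are IAO charges and the bond orders are of Wiberg's kind, in the IAO basis, at B3LYP-D3(BJ)/def2-SVP. By that gauge C6-C7 stands at 70% of its change in bond order at the transition state, whereas C9-H9 stands at 33% of its change in bond order. For the new bond, C7-H9 stands at 31% of its change in bond order. The forecaster's guess that the carbon-carbon cleavage would trail the hydrogen motion does not hold.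

B: Does the path itself show a sequence?

A: Along the path C9-H9 lags behind C6-C7, and along the path C7-H9 lags behind C6-C7. Yet along the path the bonds change in one stage, and the calculation assigns a synchronicity of 0.71 at the transition state. With C6-C7 well ahead, the bond changes are less synchronous than forecast.

B: And C7, the carbon that departs with the ethyl group: what charge does it carry?

A: The analysis finds a charge of -0.24 e on C7 at the reactant end of the path and a charge of -0.39 e on C7 at the transition state.

B: Where on the path does the saddle point stand overall?

A: The three forming and breaking bonds have made 45% of their change in bond order on average. As to its position, the blind forecast that the transition state would be central holds: the transition state is central.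

B: Now the energies. Under which convention?

A: The level is M06-2X/def2-TZVP//B3LYP-D3(BJ)/def2-SVP in the gas phase and the energies are given in electronic energy, unless something else is named; a barrier is counted from the minimum at the reactant end of the path. The fragmentation comes with a reaction energy of 14.7 kcal/mol in electronic energy between the minima at the two ends of the path at M06-2X/def2-TZVP//B3LYP-D3(BJ)/def2-SVP in the gas phase.

B: How high is the climb, and does the method matter?

A: On the level of the geometry itself the step has a 60.6 kcal/mol barrier in electronic energy above the minimum at the reactant end of the path at B3LYP-D3(BJ)/def2-SVP in the gas phase. A second functional on the same geometries yields a 70.8 kcal/mol barrier in electronic energy above the minimum at the reactant end of the path at ωB97M-V/def2-TZVP//B3LYP-D3(BJ)/def2-SVP in the gas phase. The reference method returns a 69.1 kcal/mol barrier in electronic energy above the minimum at the reactant end of the path at M06-2X/def2-TZVP//B3LYP-D3(BJ)/def2-SVP in the gas phase.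

B: The verdict on that one?

A: The blind forecast of 52.0 kcal/mol for the barrier in electronic energy above the minimum at the reactant end of the path at M06-2X/def2-TZVP//B3LYP-D3(BJ)/def2-SVP in the gas phase was 17.1 kcal/mol too low.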